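Which bonds have to be made and broken in `COC(=O)[c:6]1c(=O)o[cH:1][cH:2][cH:8]1.C[C:5](CO)=[CH2:7]>>COC(=O)[C@:6]12C(=O)O[C@H:1]([CH:2]=[CH:8]1)[CH2:7][C@:5]2(C)CO`?

The step drawn here, read from left to right, is a Diels-Alder reaction of a 2-pyrone with an alkene.

C6-C5 and C1-C7 are the new bonds on the product side, and the drawing marks no bond as broken. C5-C7 drops to a single bond. C6-C8 and C2-C1 each drop to a single bond as well, and C8-C2 rises to a double bond.

What are the two molecules on the left? The pyrone is a six-membered lactone ring of five carbons and one oxygen, with a methyl ester group on the ring. The alkene is an alcohol of four carbons with a terminal double bond.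

What sits at the reacting atoms? C6 carries the methyl ester group and is bonded to the lactone carbonyl carbon. C1 carries one hydrogen and is bonded to the ring oxygen. C5 carries a methyl group and a hydroxymethyl group. C7 is a methylene end with two hydrogens.

What stands on the right? The product is one molecule, a bicyclic lactone. C6 and C1 are its two ring-junction atoms, linked by three bridges of two atoms each: the lactone carbonyl carbon with the ring oxygen, C8 with C2, and C5 with C7. C6 and C5, bonded to each other, each have four carbon neighbours and no hydrogen. The drawing fixes the configuration at C6, C1 and C5.

Reaction energies are differences between the separate, relaxed molecules of the two sides; all energies are electronic energies in the gas phase; the geometries come from B3LYP-D3(BJ)/def2-SVP and stay the same at both levels. For this step the calculation gives a reaction energy of -25.9 kcal/mol at B3LYP-D3(BJ)/def2-SVP and of -30.7 kcal/mol at ωB97M-V/def2-TZVP; the shift is -4.8 kcal/mol. Over 317 counted steps of this class, shifts run from -6.4 kcal/mol to -4.2 kcal/mol in eight cases of ten, with a median of -5.2 kcal/mol; this step, one of those counted, lies inside that span. For a further step in this class, the estimate of the reaction energy at ωB97M-V/def2-TZVP is the value at B3LYP-D3(BJ)/def2-SVP less 5.2 kcal/mol, give or take 1.2 kcal/mol, as far as that span reaches from the median; that margin is on the change of level alone. This step by the rule: -25.9 kcal/mol less 5.2 kcal/mol comes to -31.1 kcal/mol; at ωB97M-V/def2-TZVP the calculation gives -30.7 kcal/mol, 0.4 kcal/mol away, inside the margin.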